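`C1CC1[N+:4](=[CH2:1])[O-:2].CC[C:7](C)=[CH2:9]`

One group is swapped and nothing else: the substituent on N4 is a cyclopropyl ring in one dipole and an allyl chain in the other. The cyclopropyl dipole is `C=[N+]([O-])C1CC1` and the allyl dipole is `C=CC[N+](=C)[O-]`. Each of them meets the same alkene, `C=C(C)CC`. With the reacting atoms labelled, the cyclopropyl reaction reads `C1CC1[N+:4](=[CH2:1])[O-:2].CC[C:7](C)=[CH2:9]>>CC[C@@:7]1(C)[CH2:1][N:4](C2CC2)[O:2][CH2:9]1`, and the allyl reaction is the same apart from the group on N4.

Reading the drawing as a chemist planning this cycloaddition, C1 bonds to C7, the alkene carbon that carries the methyl and the ethyl group. O2 bonds to C9, the methylene end of the alkene, so a ring of five atoms closes. Two bonds form, C1-C7 and O2-C9, while C1-N4 and C7-C9 each drop to a single bond. N4 gains no new partner of its own, yet it is bonded to both C1 and O2, so the swapped group sits right next to the two atoms of the dipole that do.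

Does a change in that position alter the barrier? Does it alter how far the new bonds have come, or the charges on the reacting atoms? And where does each reaction end?

The setting, unless another is named: electronic energy, ωB97M-V/def2-TZVP//B3LYP-D3(BJ)/def2-SVP, the gas phase, with a barrier measured from the separated molecules. For the barrier, going from the allyl member to the cyclopropyl member raises the barrier in electronic energy above the separated molecules at ωB97M-V/def2-TZVP//B3LYP-D3(BJ)/def2-SVP in the gas phase by 1.1 kcal/mol, from 16.6 kcal/mol to 17.7 kcal/mol.

Now the two transition states. The cyclopropyl one is endo, with the reacting atoms in a ring of five atoms, and the allyl one is endo, also with a ring of five atoms. The group sits closest to C1 and O2, so the bonds to ask about are C1-C7 and then O2-C9. How far has each come in each member, and what charge sits on C1, O2, C7 and C9? Charges are IAO charges and bond orders are Wiberg bond orders in the IAO basis, at B3LYP-D3(BJ)/def2-SVP. On those terms, the two members are about the same in the share of its change in bond order that C1-C7 has made, the share of its change in bond order that O2-C9 has made, the charge on C1, the charge on O2, the charge on C7 and the charge on C9, all at the transition state.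

Then the far end of the path. The cyclopropyl reaction gives `CC[C@]1(C)CON(C2CC2)C1`, with a reaction energy for the cyclopropyl member of -31.1 kcal/mol in electronic energy between the separate, relaxed molecules of the two sides at ωB97M-V/def2-TZVP//B3LYP-D3(BJ)/def2-SVP in the gas phase. The allyl reaction gives `C=CCN1C[C@](C)(CC)CO1`, with a reaction energy for the allyl member of -32.1 kcal/mol in electronic energy between the separate, relaxed molecules of the two sides at ωB97M-V/def2-TZVP//B3LYP-D3(BJ)/def2-SVP in the gas phase.

For a second look at the two barriers, the barrier in electronic energy above the separated molecules at B3LYP-D3(BJ)/def2-SVP in the gas phase for the allyl member, 11.2 kcal/mol, is lower than that for the cyclopropyl member, 12.4 kcal/mol.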